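Start at the reactant end of the path, where no bond has begun to change and every atom stands where the left side of the drawing puts it. The whole step, with its reacting atoms labelled, is `C[S@:2](=[O:9])[CH2:5][CH2:3]C(=O)c1ccccc1>>C[S:2][OH:9].O=C(c1ccccc1)[CH:3]=[CH2:5]`. As drawn, from left to right, this step is a sulfoxide syn elimination.

Reading it as a chemist reads a scheme, I take the left side first. There is one molecule, `C[S@:2](=[O:9])[CH2:5][CH2:3]C(=O)c1ccccc1`, and it is easiest to walk along it from the sulfur end. A methyl group sits on S2. S2 also carries O9, drawn with a double bond, and the drawing fixes the configuration at S2. From S2 the chain runs to C5, a methylene carbon, and on to C3, another methylene carbon. C3 is bonded directly to the ketone carbon, and that carbon carries a phenyl ring. So C5 has sulfur as its neighbour on one side and C3 on the other, while C3 has C5 on one side and the ketone group on the other. Neither carbon bears any further substituent, only hydrogens. H3 is one of the two hydrogens on C3.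

The right side has two molecules. One is `C[S:2][OH:9]`, a small sulfenic acid made up of the methyl group, S2, O9 and H3. The other is `[CH2:5]=[CH:3]C(=O)c1ccccc1`, a phenyl ketone with a vinyl group, in which C3 is the carbon attached to the ketone group and C5 is the terminal methylene carbon.

Now the bonds, atom by atom. H3-O9 forms. H3-C3 breaks. C5-S2 breaks, and that cut is what separates the sulfur fragment from the carbon chain. C3-C5 rises to a double bond. So two bonds break and one new bond appears, while the link between C3 and C5 stays in place and gains a second bond. Sulfur and oxygen remain joined, drawn double on the left and single on the right. The methyl group stays on sulfur. The ketone group and the phenyl ring are drawn the same on both sides, and the ketone group ends up directly on the new double bond, at C3.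

A bond's progress is the share made of its change in Wiberg bond order from end to end of the path; the energies, electronic, in the gas phase, at B3LYP-D3(BJ)/def2-SVP, count from the minimum at the reactant end of the path. 15.5 kcal/mol up to the saddle point, +4.4 kcal/mol from end to end of the path. The saddle point has H3-O9 at 1.19 Å (bond order 0.49), H3-C3 at 1.46 Å (bond order 0.37) and C5-S2 at 2.10 Å (bond order 0.65). The 34 steps of its class, computed alike, have a median of 50% for how far the three forming and breaking bonds have come at the saddle point, and eight of ten lie between 49% and 52%; here it is 48% on the mean: this step lies at the lower edge of that span, within a point of its end. Up to a reaction energy of +1.1 kcal/mol, their median, these steps make up the half with the lower reaction energies, with saddle points at a median of 50%; the other half at 51%: within a point of each other: in this class the two halves do not part; this step is of the half with the higher reaction energies. Three classes, computed alike and ordered by their median reaction energies, each with that median and, behind it, the median of how far the bonds have come at its saddle points: an addition of a singlet carbene to an alkyne (a cyclopropene forms), 83 steps: -66.5 kcal/mol, 25%; a 1,3-shift of boron from carbon to oxygen in an alpha-boryl ketone, 32 steps: -14.0 kcal/mol, 52%; this step's class, 34 steps: +1.1 kcal/mol, 50%. In this step's class the bonds have come within 2 points of the class's median in eight of ten or more of the steps: so much to allow for on a next step of the class. A basis as small as def2-SVP describes oxidised sulfur poorly. With the geometries unchanged, a better level, ωB97M-V/def2-TZVP, gives this step a barrier of 24.7 kcal/mol. For steps of this kind ωB97M-V/def2-TZVP puts the reaction energy about 9 kcal/mol higher than B3LYP-D3(BJ)/def2-SVP does, which would make it about +13 kcal/mol for this step. At ωB97M-V/def2-TZVP the median reaction energy for this step's class would be about +10 kcal/mol in place of +1.1 kcal/mol.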